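Start with what sits around the reacting atoms in `N/[CH:9]=[C:7](/O)C[C:2](O)=[O:4]`. C9 carries an amino group and one hydrogen and is drawn with a double bond to C7. C7 carries a hydroxyl group and is joined through a methylene carbon to C2. C2 is the carbon of a carboxylic acid: it bears a hydroxyl group and the carbonyl oxygen O4. The product is `N[CH:9]1[O:4][C:2]2(O)C[C:7]21O`. Two new bonds are needed to get there. C2-C7 forms, and with the methylene carbon this makes a ring of three carbons. C9-O4 forms, and this makes a ring of four atoms, C9, O4, C2 and C7. The two rings share the C2-C7 edge. In the same step C7-C9 drops to a single bond, and C2-O4 drops to a single bond.

What would one expect from these drawings alone? The forecaster reasoned that the amino group on C9 and the hydroxyl group on C7 push electron density onto C7, which is right for the amino group but mistaken for the hydroxyl group, whose π donation goes to C9. It reasoned that C7 would then be the nucleophilic carbon and C2 the electrophilic one. The carbon-carbon contact was therefore expected to come first, with positive character building at C9 and negative character at O4. The oxygen was expected to swing onto C9 only afterwards, so that the path would show two recognizable stages through one saddle point. The forecaster argued that the fused product should lie very high in energy, and that the transition state should therefore be late. The forecaster judged the acid carbonyl a poor electrophile, and it expected this and the closing of a three-membered ring to make the barrier very large.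

Now follow the path from the reactant end. Two conventions are needed for that. On the energies, barriers are counted from the minimum at the reactant end of the path; unless something else is named they are given in electronic energy, in the gas phase, at B3LYP-D3(BJ)/def2-SVP. On the bonds, bond orders are Wiberg bond orders in the IAO basis and charges are IAO charges.

The thing to look at near the start is the distance between the two pairs of atoms that have to join. The calculation gives this much: 4% into the stretch of the path in which the bonds change, the electronic energy at B3LYP-D3(BJ)/def2-SVP in the gas phase stands at 30.0 kcal/mol above the minimum at the reactant end of the path; C2-C7 is 2.04 Å long (bond order 0.12), C9-O4 is 2.61 Å long (0.02).

Where does the top of the path lie? According to the calculation, the transition state lies at 54% of the stretch of the path in which the bonds change. The climb comes out as a barrier of 71.8 kcal/mol in electronic energy above the minimum at the reactant end of the path at B3LYP-D3(BJ)/def2-SVP in the gas phase. The second level of theory gives a barrier of 70.5 kcal/mol in electronic energy above the minimum at the reactant end of the path at ωB97M-V/def2-TZVP//B3LYP-D3(BJ)/def2-SVP in the gas phase. On the height, the blind forecast of 70.0 kcal/mol for the barrier in electronic energy above the minimum at the reactant end of the path at B3LYP-D3(BJ)/def2-SVP in the gas phase came out 1.8 kcal/mol too low, which counts as a hit. On the position of the saddle point, the blind forecast that the transition state would be late does not hold: judged by how far the bond changes have come, the transition state is central.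

Which of the two new bonds has come further at that top? In the calculation, C2-C7 is further along than C9-O4 at the transition state. On the sequence along the whole path, the blind forecast that C2-C7 would change before C9-O4 along the path holds: along the path C9-O4 lags behind C2-C7. On the shape of the path, the forecast that the path would run in two stages does not hold: along the path the bonds change in one stage.

What remains is the product end, where the closing of the four-membered ring is the thing to watch. The calculation finds that 97% into the stretch of the path in which the bonds change, the electronic energy at B3LYP-D3(BJ)/def2-SVP in the gas phase stands at 59.7 kcal/mol above the minimum at the reactant end of the path; C2-C7 is 1.48 Å long (bond order 0.89), C9-O4 is 1.68 Å long (0.70).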